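I begin with the ring in which the bonds change, and I write the reaction down to see it: `N#CC[N:7]=[N+:2]=[N-:9].C[C:8]#[C:5]c1ccc(Cl)cc1>>C[c:8]1[n:9][n:2][n:7](CC#N)[c:5]1-c1ccc(Cl)cc1`. At the saddle point the reacting atoms form a ring of five atoms: N7, N2, N9, C8 and C5.

As drawn, from left to right, this step is a 1,3-dipolar cycloaddition of an azide to an alkyne.

Now I read the structures. N7 carries the methylene group with the cyano group on it. N2 is the middle nitrogen of the azide and bears the formal positive charge. N9 is the terminal nitrogen and bears the formal negative charge. C5 carries the chlorophenyl ring. C8 carries the methyl group. Two bonds form: N7-C5 and N9-C8. C5-C8 is drawn triple on the left and stands in the five-membered ring on the right. N7-N2 and N2-N9 stand in that ring as well.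

Now the geometries. I take the saddle point and the minima on both sides as optimised at B3LYP-D3(BJ)/def2-SVP. Every other level is a single point on those geometries. That leaves three questions. How far does the barrier differ from level to level? How high is it at each level? And what is the reaction energy at each?

For all that comes, energies are given in electronic energy at B3LYP-D3(BJ)/def2-SVP in the gas phase and a barrier is counted from the separated molecules, unless something else is named.

I take the shifts before the barriers, one level at a time. In the calculation, from B3LYP-D3(BJ)/def2-SVP to ωB97X-D/def2-SVP//B3LYP-D3(BJ)/def2-SVP the barrier, counted from the separated molecules, rises by 4.1 kcal/mol; both barriers are in electronic energy in the gas phase. I turn to the remaining level. Here from B3LYP-D3(BJ)/def2-SVP to ωB97M-V/def2-TZVP//B3LYP-D3(BJ)/def2-SVP the barrier, counted from the separated molecules, rises by 5.6 kcal/mol; both barriers are in electronic energy in the gas phase.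

Now the barriers themselves, in the same order. I start from the level of the geometry. The calculation finds a barrier that comes to 12.9 kcal/mol above the separated molecules, in electronic energy at B3LYP-D3(BJ)/def2-SVP in the gas phase. Next, the same saddle point carries a barrier that comes to 17.0 kcal/mol above the separated molecules, in electronic energy at ωB97X-D/def2-SVP//B3LYP-D3(BJ)/def2-SVP in the gas phase. I close the set with a barrier that comes to 18.5 kcal/mol above the separated molecules, in electronic energy at ωB97M-V/def2-TZVP//B3LYP-D3(BJ)/def2-SVP in the gas phase.

One question is left, and it concerns the two ends of the step. How do the two sides of the reaction stand to each other?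

I keep the same order of levels. I begin with a reaction energy that comes to -71.9 kcal/mol between the separate, relaxed molecules of the two sides, in electronic energy at B3LYP-D3(BJ)/def2-SVP in the gas phase. Then comes a reaction energy that comes to -78.9 kcal/mol between the separate, relaxed molecules of the two sides, in electronic energy at ωB97X-D/def2-SVP//B3LYP-D3(BJ)/def2-SVP in the gas phase. I end on a reaction energy that comes to -72.2 kcal/mol between the separate, relaxed molecules of the two sides, in electronic energy at ωB97M-V/def2-TZVP//B3LYP-D3(BJ)/def2-SVP in the gas phase.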